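`Cl/[CH:6]=[CH:8]\[CH:1]=[CH2:4].COC(=O)[CH:7]=[CH2:9]`

Both reactions start from the same diene, `[CH2:4]=[CH:1]/[CH:8]=[CH:6]\Cl`. One terminal carbon of this diene, C6, bears a chlorine, and the other terminal carbon, C4, is a plain methylene end. Its partner is an alkene with a methylene end, C9, and a substituted carbon, C7. In the methoxycarbonyl member C7 carries the ester group of `[CH2:9]=[CH:7]C(=O)OC`, and in the carbamoyl member it carries the amide group of `[CH2:9]=[CH:7]C(N)=O`. Nothing else differs between the two. As drawn, C4-C9 and C6-C7 form and close a ring of six atoms. C1-C8 rises to a double bond, and C4-C1, C8-C6 and C9-C7 each drop to a single bond. The varied group thus stands on an atom that gains a bond, and the partner of that atom in the new bond is C6, the carbon bearing chlorine.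

The forecaster reasoned that both carbonyl groups would lower the empty orbital of the alkene and let it accept electron density from the diene. The forecaster expected the nitrogen lone pair of the amide to donate into its carbonyl group with greater effect than the oxygen lone pair of the ester. The forecaster argued that this donation would raise the accepting orbital and make the amide the weaker partner. The forecaster concluded that the methoxycarbonyl member would have the lower barrier, and the forecaster guessed a size for the gap.

Unless something else is named, an energy here is an electronic energy at ωB97M-V/def2-TZVP on geometries from B3LYP-D3(BJ)/def2-SVP in the gas phase, and a barrier is counted from the separated molecules. Each member's transition state is the exo one; the endo paths are not compared here. The blind forecast that the methoxycarbonyl member would have the lower barrier holds: the barrier in electronic energy above the separated molecules at ωB97M-V/def2-TZVP//B3LYP-D3(BJ)/def2-SVP in the gas phase for the methoxycarbonyl member, 24.5 kcal/mol, is lower than that for the carbamoyl member, 25.8 kcal/mol. On the size of the difference, the blind forecast of 1.5 kcal/mol for the gap by which the methoxycarbonyl member would lie below the other, both barriers taken in electronic energy above the separated molecules at ωB97M-V/def2-TZVP//B3LYP-D3(BJ)/def2-SVP in the gas phase, came out 0.2 kcal/mol too large, which counts as a hit. With carbamoyl in place of methoxycarbonyl on C7, the barrier in electronic energy above the separated molecules at ωB97M-V/def2-TZVP//B3LYP-D3(BJ)/def2-SVP in the gas phase of the carbamoyl member lies 1.3 kcal/mol above that of the methoxycarbonyl member.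

What, then, can be said of the two forming bonds at each transition state? The group stands on C7, and the first bond to ask about is the one that this carbon makes. The charges are IAO charges and the bond orders are of Wiberg's kind, in the IAO basis, at B3LYP-D3(BJ)/def2-SVP. For the methoxycarbonyl member, at the transition state of the methoxycarbonyl member, C6-C7 is less advanced than C4-C9. Setting the two members side by side, the two members are about the same in the mean share of their change in bond order that the two forming bonds have made, the charge on C4, the charge on C6, the charge on C9, the charge on C7 and the synchronicity, all at the transition state. Along the reaction path, the transition state is early in both members.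

The step closes in the two products, `COC(=O)[C@@H]1CCC=C[C@@H]1Cl` and `NC(=O)[C@@H]1CCC=C[C@@H]1Cl`. At this end of the path, the reaction energy in electronic energy between the separate, relaxed molecules of the two sides at ωB97M-V/def2-TZVP//B3LYP-D3(BJ)/def2-SVP in the gas phase for the methoxycarbonyl member, -47.6 kcal/mol, is lower than that for the carbamoyl member, -46.5 kcal/mol. Read at the level of the geometry optimisation, the barrier in electronic energy above the separated molecules at B3LYP-D3(BJ)/def2-SVP in the gas phase for the methoxycarbonyl member, 16.7 kcal/mol, is lower than that for the carbamoyl member, 18.3 kcal/mol.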